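Which atoms of the two molecules join in this step, and what stands on each side of it? As drawn in `[N-:8]=[N+:3]=[O:2].Brc1ccc(C[C:6]#[CH:7])cc1>>Brc1ccc(C[c:6]2[o:2][n:3][n:8][cH:7]2)cc1`, a methylene group sits on C6 and a hydrogen on C7, the two ends of the triple bond. The step drawn here, read from left to right, is a 1,3-dipolar cycloaddition of nitrous oxide to an alkyne. On the left, nitrous oxide is the open chain of N8, N3 and O2, with a formal negative charge on N8, a formal positive charge on N3 and none on O2; N3 is drawn with a double bond to each of its neighbours. Beside it stands the alkyne, whose methylene group links C6 to a benzene ring, and that ring carries bromine at the position opposite the methylene group. On the right stands a single molecule without formal charges, built on a five-membered ring of O2, N3, N8, C7 and C6. O2-C6 and N8-C7 are the two new bonds, and no pair of bonded atoms is parted, so no bond is gone. O2-N3 and N3-N8, drawn double on the left, and C6-C7, drawn triple there, stand in the ring on the right. In the product the methylene group stands on C6, next to O2, and the hydrogen on C7, next to N8. One set of geometries, optimised at B3LYP-D3(BJ)/def2-SVP, serves both levels; electronic energies in the gas phase are used throughout; by reaction energy is meant the difference between the separate, relaxed molecules of the two sides. This step's reaction energy is -42.8 kcal/mol at B3LYP/def2-SVP and -47.1 kcal/mol at B3LYP-D3(BJ)/def2-SVP: a shift of -4.3 kcal/mol. In this class, with 119 steps counted, the shift has a median of -4.3 kcal/mol, eight of ten from -6.0 kcal/mol to -3.9 kcal/mol; among those counted, this step lies inside that span. With a further step of this class in hand, its reaction energy at B3LYP/def2-SVP less 4.3 kcal/mol stands for the one at B3LYP-D3(BJ)/def2-SVP, allowing 1.7 kcal/mol, that span's farthest reach from its median; such a margin covers the move from one level to the other and says nothing of the error left at the second. Worked on this step, -42.8 kcal/mol less 4.3 kcal/mol makes -47.1 kcal/mol: the value at B3LYP-D3(BJ)/def2-SVP, to the tenth; the rule aside, 4.3 kcal/mol separates the value at B3LYP/def2-SVP from the value at B3LYP-D3(BJ)/def2-SVP.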